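How high is the barrier when this ring opens, `CC(C)(C)[C:9]1=[CH:6][S:8][C:5](C)(C)[CH:4]=[CH:1]1>>CC(C)(C)/[C:9](=[CH:1]/[CH:4]=[C:5](C)C)[CH:6]=[S:8]`, and how far along the path does its top lie?

The forecaster reasoned that the sulfur end of this ring would be the weak point. It thought carbon-sulfur bonds long and relatively weak. It expected less stretching to be needed here than in an oxygen analogue.

Let us read the drawing together before going on. The left side of the reaction is a six-membered ring holding one sulfur atom. Follow that ring round from sulfur. S8 is bonded to C6 and to C5. C5 is the saturated carbon and carries two methyl groups. C5 is joined to C4, C4 is double-bonded to C1, and C1 is joined to C9. C9 carries the tert-butyl group and is double-bonded to C6, which closes the ring.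

The step drawn here, read from left to right, is a six-electron ring opening of a 2H-thiopyran, in which the bond from sulfur to the saturated ring carbon breaks, to an open-chain thiocarbonyl compound with a cis middle double bond.

On paper the change reads like this. S8-C5 breaks. S8-C6, C5-C4 and C1-C9 each rise to a double bond. C4-C1 and C9-C6 each drop to a single bond.

Now back to the forecaster. It expected the thiocarbonyl to be a poor sink next to a carbonyl, and it judged that the open form would not be strongly favoured. The forecaster concluded that the step would be somewhat uphill on the electronic surface. It reasoned that the two methyl groups on C5 would stabilise the alkene developing at C4-C5 and that this would keep the barrier from being higher. An uphill step should give a transition state resembling the open chain more than the ring. The forecaster judged that the transition state would be late, with S8-C5 stretched beyond a normal carbon-sulfur single bond. It also guessed a figure for the barrier and one for that distance.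

Now we leave the guessing and turn to the calculation, beginning with the energies. Here the level is ωB97M-V/def2-TZVP//B3LYP-D3(BJ)/def2-SVP in the gas phase, energies are told in electronic energy and a barrier is measured from the minimum at the reactant end of the path, save where something else is named. Between the ring and the open chain, the calculation finds a reaction energy of 26.9 kcal/mol at ωB97M-V/def2-TZVP//B3LYP-D3(BJ)/def2-SVP in the gas phase, in electronic energy, between the minima at the two ends of the path.

And the climb itself, which is your question? Several methods were tried on the same structures: the barrier in electronic energy above the minimum at the reactant end of the path in the gas phase, always with the saddle point and the minima on both sides as optimised at B3LYP-D3(BJ)/def2-SVP, comes to 25.3 kcal/mol at B3LYP-D3(BJ)/def2-SVP, 24.5 kcal/mol at B3LYP/6-31G(d), 31.1 kcal/mol at M06-2X/6-311+G(d,p), 32.2 kcal/mol at M06-2X/def2-TZVP and 33.5 kcal/mol at ωB97M-V/def2-TZVP. The blind forecast of 29.0 kcal/mol for the barrier in electronic energy above the minimum at the reactant end of the path at ωB97M-V/def2-TZVP//B3LYP-D3(BJ)/def2-SVP in the gas phase proved 4.5 kcal/mol too low.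

Next, look at the top of the climb. The saddle point has a single imaginary frequency of 260i cm-1. The ring starts from an S8-C5 distance of 1.86 Å at the reactant end of the path, and the optimised saddle point has an S8-C5 distance of 2.63 Å at the transition state. The forecast of 2.35 Å for S8-C5 proved 0.28 Å too short.

How far have the bonds come by then? By bond order is meant the Wiberg bond order in the IAO basis, by charge the IAO charge, at B3LYP-D3(BJ)/def2-SVP. S8-C5 has made 74% of its change in bond order at the transition state, and the saddle point has an S8-C5 bond order of 0.27. Around the ring stand an S8-C6 bond order of 1.56, a C5-C4 bond order of 1.47 and a C1-C9 bond order of 1.43. The two remaining bonds stand at a C4-C1 bond order of 1.36 and a C9-C6 bond order of 1.34.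

The two atoms of the breaking bond also carry charge. Sulfur has 0.15 e on S8 at the reactant end of the path, and the saddle point puts -0.07 e on S8 at the transition state. The saturated carbon has -0.01 e on C5 at the reactant end of the path, and the saddle point puts 0.12 e on C5 at the transition state.

Along the path the bonds change in one stage. As to where the top lies on the path, the blind forecast that the transition state would be late holds: the transition state is late.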